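`[N-:7]=[N+:8]=[O:4].CC(=O)N(C)[CH:9]=[CH2:1]>>CC(=O)N(C)[C@H:9]1[O:4][N:8]=[N:7][CH2:1]1`

`[N-:7]=[N+:8]=[O:4].CC(C)(C)[CH:9]=[CH2:1]>>CC(C)(C)[C@H:9]1[O:4][N:8]=[N:7][CH2:1]1`

The pair shown is made of two reactions of a single class: each time, from left to right as drawn, a 1,3-dipolar cycloaddition of nitrous oxide to an alkene.

One group separates the two reactions: C9 carries an acetyl(methyl)amino group, bound through its nitrogen, in the acetyl(methyl)amino member, and a tert-butyl group, bound through its quaternary carbon, in the tert-butyl member. On the left-hand side of each reaction stand two separate molecules. One is nitrous oxide, an open chain of N7, N8 and O4 with formal charges on N7 and N8. The other is the alkene, whose double bond C9-C1 joins the substituted carbon C9 to the terminal methylene carbon C1. On the right-hand side stands one molecule, a five-membered ring of O4, N8, N7, C1 and C9, free of formal charges. In both members two bonds are present on the right-hand side that are absent on the left-hand side: O4-C9 forms and N7-C1 forms. C9-C1 drops to a single bond, and O4-N8 drops to a single bond. The changed group stands directly on C9, an atom whose bonds change. On the left-hand side that atom belongs to the double bond; on the right-hand side it is the ring carbon bonded to O4.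

Structures are not part of the comparison: reactants and products are those optimised at B3LYP-D3(BJ)/def2-SVP for both levels; gas phase and electronic energy are common to the four reaction energies; right-hand side less left-hand side, taken between the separate, relaxed molecules of the two sides: that is either member's reaction energy; which member has the lower, that is the more negative, reaction energy is said only for differences above 1.0 kcal/mol. At M06-2X/def2-TZVP, -7.8 kcal/mol is computed as the reaction energy of the acetyl(methyl)amino member, -12.9 kcal/mol as that of the tert-butyl member; the difference comes to 5.1 kcal/mol, and the lower value belongs to the tert-butyl member. The reaction energies at ωB97M-V/def2-TZVP are -10.4 kcal/mol (the acetyl(methyl)amino member) and -14.7 kcal/mol (the tert-butyl member): a difference of 4.3 kcal/mol, and the tert-butyl member lies lower. The difference, the tert-butyl member's reaction energy less the acetyl(methyl)amino member's, is what a formal exchange would cost or give: the tert-butyl member's reaction forwards together with the acetyl(methyl)amino member's backwards. On going from M06-2X/def2-TZVP to ωB97M-V/def2-TZVP the reaction energy of the acetyl(methyl)amino member shifts by -2.6 kcal/mol, the one of the tert-butyl member by -1.8 kcal/mol: the difference goes from -5.1 kcal/mol to -4.3 kcal/mol, a change of 0.8 kcal/mol. Within the class (245 counted pairs from 216 reactions), a pair's difference changes by a median of 0.2 kcal/mol, against 2.2 kcal/mol for a reaction energy alone, both as sizes; in eight pairs out of ten the change is 0.5 kcal/mol or less; for the 173 pairs that can be ranked at M06-2X/def2-TZVP, the ranking at ωB97M-V/def2-TZVP is the same in 167, reversed in none and too close to call in 6; this pair is one of the pairs counted for the class. If a pair is a new one of this class, no correction is applied: the difference at M06-2X/def2-TZVP is taken over at ωB97M-V/def2-TZVP, and eight times out of ten that misses by 0.5 kcal/mol or less; the lower member stays the lower in 167 of 173 pairs that can be ranked; a difference changes by 0.2 kcal/mol in the median, a reaction energy on its own shifts by 2.2 kcal/mol: at least twice as much; agreement between the two settings is counted; the accuracy of either level is a separate matter. For this pair the rule is off by 0.8 kcal/mol, a miss outside the 0.5 kcal/mol that covers eight pairs in ten; the tert-butyl member stays the lower member, at M06-2X/def2-TZVP and at ωB97M-V/def2-TZVP.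

How often such an estimate holds was counted on some computed cases of the class; for further cases it may hold less often.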